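`C[C:6](C)=[S+:9][O-:5].c1coc([C:3]2=[CH:4]CCC2)n1`

The bonds to make are C6-C3 and O5-C4, and the drawing of the step shows which atoms bring them: `C[C:6](C)=[S+:9][O-:5].c1coc([C:3]2=[CH:4]CCC2)n1>>C[C:6]1(C)[S:9][O:5][C@H:4]2CCC[C@@:3]12c1ncco1`.

As drawn, from left to right, this step is a 1,3-dipolar cycloaddition of a sulfine (a thiocarbonyl oxide) to an alkene.

On the left stands the sulfine `C[C:6](C)=[S+:9][O-:5]`. Its C6 carries two methyl groups and a double bond to S9, and S9 in turn carries O5, with the formal plus charge on S9 and the formal minus charge on O5. Its partner is `[CH:4]1=[C:3](c2ncco2)CCC1`, a cyclopentene: a five-membered carbon ring with C3-C4 drawn as its one double bond and three methylene groups making up the rest. C3 bears an oxazole ring, joined through the carbon that lies between the oxygen and the nitrogen of that ring, and C4 bears one hydrogen.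

On the right stands a single molecule, `C[C:6]1(C)[S:9][O:5][C@H:4]2CCC[C@:3]21c1ncco1`. Its new five-membered ring is made up of C3, C6, S9, O5 and C4, and it is fused to the carbon ring through C3-C4. The drawing shows no bond lost outright. C6-S9 drops to a single bond, and C3-C4 drops to a single bond. S9 and O5 carry no formal charge on this side. C3 is bonded to C4, C6, a ring methylene and the oxazole carbon, and it has no hydrogen. C4 is bonded to C3, O5, a ring methylene and its hydrogen. C6 is bonded to S9, C3 and its two methyl groups. C3 and C4 are both drawn as stereocentres with a defined configuration.

Electronic energies in the gas phase are used throughout; reaction energies are differences between the separate, relaxed molecules of the two sides; the two levels differ in how the energy is computed, not in the structures: the geometries are those of B3LYP-D3(BJ)/def2-SVP.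

This step's reaction energy is -35.9 kcal/mol at B3LYP-D3(BJ)/def2-SVP and -30.6 kcal/mol at ωB97M-V/def2-TZVP: the reaction energy shifts by +5.3 kcal/mol.

For this class (512 counted steps), the shift has its median at +8.1 kcal/mol; +6.5 kcal/mol to +9.6 kcal/mol holds eight of ten; this step, not one of those counted, lies under that span.

For a further step in this class, its reaction energy at B3LYP-D3(BJ)/def2-SVP plus 8.1 kcal/mol stands for the one at ωB97M-V/def2-TZVP, give or take 1.6 kcal/mol, as far as that span reaches from the median; the margin tells how well the one level can stand in for the other in this class, not how accurate either is.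

Applied to this step, the rule turns -35.9 kcal/mol into -27.8 kcal/mol (plus 8.1 kcal/mol), against -30.6 kcal/mol at ωB97M-V/def2-TZVP; the two values lie 2.8 kcal/mol apart, outside the margin.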